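On seeing the structures, the forecaster thought of a three-membered ring that would open into a five-membered one. The forecaster reasoned that the release of the small ring's angle tension should drive the step, and it reasoned that a conjugated ring in the product should add to that drive.

What the drawn structures show can be said plainly. The reactant is `[H]/[N:1]=[C:2](\N)[C:5]1(C)C[C:6]1=C`. C5 is a ring carbon of a three-membered ring and bears a methyl group and the amidine carbon C2. C6 is the ring carbon that bears the exocyclic methylene group. N1 is the imine nitrogen on C2. The product is `C=[C:6]1C[C:5](C)=[C:2](N)[NH:1]1`, a five-membered ring. Between the two pictures C6-C5 breaks and N1-C6 forms. N1-C2 drops to a single bond, and C2-C5 rises to a double bond. The exocyclic methylene group stands on C6 on both sides. The four reacting atoms N1, C2, C5 and C6 make a ring of four at the transition state.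

The forecaster reasoned that the nitrogen would have to reach its carbon over a rigid framework. It thought that the old bond would have to break toward a carbon with weak support until the amidine carbon could take up the electrons. From this the forecaster expected a single transition state with the breaking bond clearly stretched and the forming bond still long. The forecaster argued that the methyl group and the amino group should stabilise developing positive character and so bring the barrier down, while it thought that the geometric demands of the ring opening should keep it up. The forecaster judged that the energy released would pull the transition state toward the reactant side, but it concluded that the stretching needed in the old bond would make it central.

Now the calculation, beginning with geometry. The saddle point shows C6-C5 at 1.91 Å and N1-C6 at 2.04 Å at the transition state. A word on definitions comes next: bond orders are Wiberg bond orders in the IAO basis and charges are IAO charges, at B3LYP-D3(BJ)/def2-SVP on the data set's geometries. For the two bonds of the ring change the calculation gives a C6-C5 bond order of 0.49 at the transition state and an N1-C6 bond order of 0.41. The two bonds of the amidine relay show an N1-C2 bond order of 1.46 and a C2-C5 bond order of 1.21. On how far each has come: C6-C5 stands at 50% of its change in bond order, and N1-C6 stands at 36% of its change in bond order. As an average, the two forming and breaking bonds have made 43% of their change in bond order on average. The charges the calculation gives are C6 with a charge of 0.15 e, N1 with a charge of -0.50 e and C5 with a charge of -0.11 e.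

The remaining question is one of height, and it needs a convention: unless something else is named, an energy here is an electronic energy at B3LYP-D3/TZVP in the gas phase, and a barrier is counted from the reactant as the data set optimised it on its own. Bond orders and charges are ours, at B3LYP-D3(BJ)/def2-SVP on the geometries of the RGD1 data set; the energies are that set's own, at B3LYP-D3/TZVP; the set assigned the saddle point to this reaction with a trained classifier, and it reports no path followed from it at a DFT level. The data set lists this step in the opposite direction: the side told here as the reactant is the one that it lists as the product, and the barrier told here is counted from the data set's own energies of the saddle point and of that side. For the climb the calculation gives a barrier in electronic energy at B3LYP-D3/TZVP in the gas phase (above the reactant as the data set optimised it on its own) that comes to 52.3 kcal/mol. For the balance of the two sides it gives a -22.2 kcal/mol reaction energy in electronic energy at B3LYP-D3/TZVP in the gas phase (between the molecules of the two sides, each as the data set optimised it on its own). The back reaction faces a reverse barrier of 74.4 kcal/mol in electronic energy at B3LYP-D3/TZVP in the gas phase (above the product as the data set optimised it on its own).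

The verdicts can be taken item by item. On the breaking bond: the blind forecast of 2.10 Å for C6-C5 at the transition state was 0.19 Å too long. On the forming bond: the forecast of 2.20 Å for N1-C6 was 0.16 Å too long. On the position of the saddle point: the blind forecast that the transition state would be central holds: the transition state is central. On the barrier: the blind forecast of 32.0 kcal/mol for the barrier in electronic energy at B3LYP-D3/TZVP in the gas phase (above the reactant as the data set optimised it on its own) was 20.3 kcal/mol too low.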